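What happens, bond by bond, when this imine and this ketone react, and what barrier belongs to that step?

Let us start from the groups as drawn, in the whole reaction: `[H]/N=[CH:4]/C.C#C[C:8](C)=[O:7]>>[H]/N=[C:4](/C)[C:8](C)(C#C)[OH:7]`. The left-hand molecule is ethanimine. Its carbon C4 carries the hydrogen H4 and a methyl group, and it has a double bond to a nitrogen that bears a hydrogen of its own. The right-hand molecule is an alkynyl ketone. Its carbonyl carbon C8 carries a methyl group and an ethynyl group, and it has a double bond to the oxygen O7. What is called its class here: steps of two public data sets, computed anew, whose bonds form, break and change in order between the same elements and in the same pattern as this one's.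

Now follow the reacting atoms. The hydrogen H4 passes from carbon to oxygen: the C4-H4 bond breaks and the O7-H4 bond forms. In the same step, the two carbons become joined: the C8-C4 bond forms, and the C8-O7 bond drops to a single bond. At the saddle point, C4, H4, O7 and C8 make up a ring of four atoms. The other bonds stay as drawn: the carbon-nitrogen double bond remains at C4, the triple bond remains in the ethynyl group, and each methyl group remains on its carbon. The product is a tertiary alcohol: C8 bears the new hydroxyl group beside its methyl and ethynyl groups, and C4 bears C8 in the place of H4.

Gas phase, electronic energies, barriers from the separated molecules; the geometries come from B3LYP-D3(BJ)/def2-SVP. The barrier of this step: 79.5 kcal/mol at B3LYP/def2-SVP; 73.6 kcal/mol at B3LYP-D3(BJ)/def2-SVP; the move, -5.9 kcal/mol. For that change the class's median is -4.8 kcal/mol over 89 steps computed alike; eight of ten lie between -6.6 kcal/mol and -3.8 kcal/mol; this step lies inside that span. Add the class's median to a barrier at B3LYP/def2-SVP: in eight of ten or more of these steps the sum lay within 1.8 kcal/mol of the barrier at B3LYP-D3(BJ)/def2-SVP; on a next step of the class allow for as much. For this step the sum is 74.7 kcal/mol and the barrier at B3LYP-D3(BJ)/def2-SVP 73.6 kcal/mol: 1.1 kcal/mol apart, within the allowance; with nothing added the two barriers lie 5.9 kcal/mol apart; this step is one of the 89 steps counted.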